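Notes to self on the chloro-diene plus enal cycloaddition, exo, s-cis. The forecaster thought at once of a cycloaddition in which both new bonds would close within a single transition state. The forecaster reasoned that the ring diene should need little arranging, and that its methylene bridge would keep the two termini at a spacing suited to the other double bond. The forecaster judged that the chlorine, on an internal diene carbon, should pull by induction and push by its lone pairs, and that its net effect on the barrier would be slightly retarding. The forecaster argued that the aldehyde would make the enal more reactive, and that it would polarise the double bond toward a more reactive terminal carbon. From that polarisation the forecaster expected the bond to the unsubstituted terminus to be the shorter of the two at the saddle point. The bond to the aldehyde-bearing carbon was expected to stay longer. For the energy the forecaster expected a barrier typical of a pairing with some activation on one side and mild deactivation on the other. On the position of the saddle point, the forecaster expected an early one, with both new bonds still long.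

Now the bookkeeping from the drawings. The labelled reaction is `Cl[C:3]1=[CH:6]C[CH:5]=[CH:1]1.O=C[CH:4]=[CH2:7]>>O=C[C@H:4]1[C@H:5]2C[C@H:6]([C:3](Cl)=[CH:1]2)[CH2:7]1`. For naming, partner A is `Cl[C:3]1=[CH:6]C[CH:5]=[CH:1]1`, which bears C1, C3, C5 and C6, and partner B is `[CH2:7]=[CH:4]C=O`, which bears C4 and C7. C6-C7 forms and C5-C4 forms, so a bicyclic skeleton results. C3-C1 rises to a double bond. C6-C3 drops to a single bond, C1-C5 drops to a single bond, and C7-C4 drops to a single bond. The reacting atoms make a ring of six atoms at the transition state.

Geometry comes next. The optimised saddle point has C6-C7 measuring 2.04 Å at the transition state. On this bond, the forecast of 2.15 Å for C6-C7 came out 0.11 Å too long, which counts as a hit. The other new bond shows up as C5-C4 measuring 2.55 Å. The forecast of 2.45 Å for C5-C4 came out 0.10 Å too short, which counts as a hit. For reference, the finished adduct has C6-C7 measuring 1.56 Å at the product end of the path and C5-C4 measuring 1.59 Å.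

How much does it cost to get there? Convention for all energies in these notes: the level is ωB97M-V/def2-TZVP//B3LYP-D3(BJ)/def2-SVP in the gas phase and the energies are given in electronic energy, unless something else is named; a barrier is counted from the separated molecules. Splitting the climb into parts, the calculation gives 13.9 kcal/mol of electronic energy to distort partner A into its transition-state shape at B3LYP-D3(BJ)/def2-SVP in the gas phase. The enal side needs 10.1 kcal/mol of electronic energy to distort partner B into its transition-state shape at B3LYP-D3(BJ)/def2-SVP in the gas phase. Against these stands an electronic interaction energy of -19.0 kcal/mol between the two distorted partners at the transition state at B3LYP-D3(BJ)/def2-SVP in the gas phase. At the geometry level itself, the saddle point corresponds to a barrier of 4.9 kcal/mol in electronic energy above the separated molecules at B3LYP-D3(BJ)/def2-SVP in the gas phase. The single-point refinement yields a barrier of 12.0 kcal/mol in electronic energy above the separated molecules at ωB97M-V/def2-TZVP//B3LYP-D3(BJ)/def2-SVP in the gas phase. Regarding that height, the blind forecast of 18.0 kcal/mol for the barrier in electronic energy above the separated molecules at ωB97M-V/def2-TZVP//B3LYP-D3(BJ)/def2-SVP in the gas phase came out 6.0 kcal/mol too high. The adduct end comes with a reaction energy in electronic energy between the separate, relaxed molecules of the two sides at ωB97M-V/def2-TZVP//B3LYP-D3(BJ)/def2-SVP in the gas phase that comes to -30.0 kcal/mol.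

Last question: how far along are the bonds at the saddle point? A definition beforehand: by bond order is meant the Wiberg bond order in the IAO basis, by charge the IAO charge, at B3LYP-D3(BJ)/def2-SVP. In those terms, C6-C7 stands at 47% of its change in bond order at the transition state, while C5-C4 stands at 23% of its change in bond order. On average the two forming bonds stand at 35% of their change in bond order. As to where the saddle point lies on the path, the blind forecast that the transition state would be early holds: the transition state is early.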